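`CCOC(=O)[C:1]1=[C:8](c2ccccc2)[O:7][C:4](=[O:10])[C:6]1=[O:5]>>CCOC(=O)[C:1]([C:8](c1ccccc1)=[O:7])=[C:6]=[O:5].[C-:4]#[O+:10]`

`c1ccc([C:8]2=[C:1](C3CCC3)[C:6](=[O:5])[C:4](=[O:10])[O:7]2)cc1>>[O+:10]#[C-:4].c1ccc([C:8](=[O:7])[C:1](C2CCC2)=[C:6]=[O:5])cc1`

The two reactions drawn here belong to one class: read from left to right, each is a loss of carbon monoxide from a furan-2,3-dione to an alpha-oxoketene.

The single change between the two structures is the group on C1: an ethoxycarbonyl group in the ethoxycarbonyl member, a cyclobutyl ring in the cyclobutyl member. Each reactant is a five-membered ring of four carbon atoms and one oxygen atom, and each bears a phenyl group on a ring carbon. In both members the ring runs C1, C6, C4, O7, C8 and back to C1. C6 carries the ketone oxygen O5, C4 carries the carbonyl oxygen O10, and C8 carries the phenyl group.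

Two bonds break, O7-C4 and C4-C6, and no bond forms between atoms that were apart. Both broken bonds end on C4, which leaves the ring with O10 as carbon monoxide, and C4-O10 rises to a triple bond. In the open chain, C1-C8 drops to a single bond, O7-C8 rises to a double bond, and C6-C1 rises to a double bond.

The varied group stands on C1, an atom in neither breaking bond. C1 is bonded to C6, one end of C4-C6, and to C8, which is bonded to O7, one end of O7-C4. The ester group is attached through its carbonyl carbon, the cyclobutyl ring through a ring carbon.

Each member gives carbon monoxide and an open-chain ketene. In that ketene, C1 bears the varied group, the benzoyl unit of C8 and O7, and the ketene unit of C6 and O5.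

All barriers here are electronic energies in the gas phase; the zero of both barriers is the reactant at its lowest located minimum; one set of geometries, from B3LYP-D3(BJ)/def2-SVP, serves both levels; at 1.0 kcal/mol or less a gap counts as too close to call.

At B3LYP-D3(BJ)/def2-SVP the calculation gives 31.2 kcal/mol for the ethoxycarbonyl member and 34.2 kcal/mol for the cyclobutyl member, a gap of 3.0 kcal/mol with the ethoxycarbonyl member as the lower.

At B3LYP-D3(BJ)/def2-TZVP the barrier is 26.8 kcal/mol for the ethoxycarbonyl member and 30.1 kcal/mol for the cyclobutyl member: the ethoxycarbonyl member has the lower barrier, by 3.3 kcal/mol.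

Going from B3LYP-D3(BJ)/def2-SVP to B3LYP-D3(BJ)/def2-TZVP, the barrier of the ethoxycarbonyl member moves by -4.4 kcal/mol, that of the cyclobutyl member by -4.1 kcal/mol; the cyclobutyl member's barrier less the ethoxycarbonyl member's makes a gap of +3.0 kcal/mol before the change and of +3.3 kcal/mol after, a move of 0.3 kcal/mol.

Among 345 counted pairs that 238 reactions of the class form, barriers move by 3.4 kcal/mol in the median, gaps by 0.2 kcal/mol, each taken without its sign; in eight of ten pairs the gap moves by 0.7 kcal/mol at most; among the 196 pairs with a called gap at B3LYP-D3(BJ)/def2-SVP the order is the same at B3LYP-D3(BJ)/def2-TZVP for 179, the other way round for none and too close to call for 17; this pair is one of those counted.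

Should a further pair of this class come up, the gap at B3LYP-D3(BJ)/def2-SVP carries over to B3LYP-D3(BJ)/def2-TZVP as it is, within 0.7 kcal/mol in eight cases of ten; the barriers themselves move at least twice as far: 3.4 kcal/mol in the median against 0.2 kcal/mol; these numbers leave aside how near either level comes to the truth.

Here the gap moves by 0.3 kcal/mol, which is within the allowance of 0.7 kcal/mol; the pair's order holds: the ethoxycarbonyl member has the lower barrier at B3LYP-D3(BJ)/def2-SVP and at B3LYP-D3(BJ)/def2-TZVP.

How often such an estimate holds was counted on some computed cases of the class; for further cases it may hold less often.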